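`C[N:1]([C:4](C(F)F)=[O:2])[SiH:5](C)C>>C/[N:1]=[C:4](\C(F)F)[O:2][SiH:5](C)C`

`C[N:1]([C:4](CC#N)=[O:2])[SiH:5](C)C>>C/[N:1]=[C:4](\CC#N)[O:2][SiH:5](C)C`

One class holds both reactions shown: taken from left to right as drawn, either one is a 1,3-shift of a silyl group from nitrogen to oxygen.

The difluoromethyl member and the cyanomethyl member share the same reacting atoms: the nitrogen N1, which carries a methyl group; the carbon C4; the oxygen O2; and the silicon Si5, which carries two methyl groups and one hydrogen. Each side of each reaction holds a single molecule. On the left-hand side, Si5 is bonded to N1, N1 is joined to C4 by a single bond, and C4 is joined to O2 by a double bond. The right-hand side has the new bond Si5-O2, and Si5-N1 is lost. N1-C4 rises to a double bond, and C4-O2 drops to a single bond. The one group that is changed stands on C4. In the difluoromethyl member, it is a carbon carrying two fluorine atoms and one hydrogen. In the cyanomethyl member, it is a methylene carbon carrying a cyano group. On both sides of both reactions, the group is attached directly to C4, an atom whose bonds change, and its attached carbon is next to that atom.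

For both members the reaction energy is taken between the reactant and the product, each at its lowest located minimum, right-hand side less left-hand side; structures are not part of the comparison: reactants and products are the gas-phase ones in both media; only the medium changes; the reaction energies stay electronic and at B3LYP-D3(BJ)/def2-SVP; reaction energies are ranked with their signs, the more negative being the lower, and not ranked at 1.0 kcal/mol or less apart.

In the gas phase the reaction energy of the difluoromethyl member is 4.5 kcal/mol and that of the cyanomethyl member 5.9 kcal/mol: a difference of 1.4 kcal/mol, and the difluoromethyl member lies lower.

The reaction energies in a conductor-like polarizable continuum model of toluene are 5.7 kcal/mol (the difluoromethyl member) and 6.6 kcal/mol (the cyanomethyl member): a difference of 0.9 kcal/mol, too close to call.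

The difference, the cyanomethyl member's reaction energy less the difluoromethyl member's, is itself a reaction energy: that of a formal exchange, the cyanomethyl member's reaction run forwards and the difluoromethyl member's run backwards.

As the medium changes, the difluoromethyl member's reaction energy shifts by +1.2 kcal/mol, the cyanomethyl member's by +0.7 kcal/mol; the difference was +1.4 kcal/mol and becomes +0.9 kcal/mol: a change of 0.5 kcal/mol.

In this class, where 216 pairs of 160 reactions are counted, the median sizes are 1.1 kcal/mol for the shift of a reaction energy and 0.2 kcal/mol for the change of a difference; in eight pairs out of ten the change stays at 0.3 kcal/mol or less; for the 95 pairs that can be ranked in the gas phase, the ranking in the conductor-like model of toluene is the same in 88, reversed in none and too close to call in 7; this pair is one of the pairs counted for the class.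

In the case of one more pair from this class, the difference in the gas phase serves as the estimate in the conductor-like model of toluene, to within 0.3 kcal/mol eight times out of ten; of the 95 ranked pairs the ranking survives in 88; one reaction energy alone shifts by 1.1 kcal/mol in the median, at least double the 0.2 kcal/mol of a difference; the counts compare one setting with the other and give no verdict on the continuum model.

The rule, applied to this pair, misses by 0.5 kcal/mol, outside the 0.3 kcal/mol allowed; the ranking that can be given in the gas phase, with the difluoromethyl member lower, is too close to call in the conductor-like model of toluene.

How often such an estimate holds was counted on some computed cases of the class; for further cases it may hold less often.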